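`COc1cc[c:2](-[c:7]2[n:9][o:4][c:1](=O)[o:6]2)cc1>>COc1cc[c:2]([N:9]=[C:7]=[O:6])cc1.O=[C:1]=[O:4]`

`O=[c:1]1[o:4][n:9][c:7](-[c:2]2ccccc2F)[o:6]1>>O=[C:1]=[O:4].Fc1cccc[c:2]1[N:9]=[C:7]=[O:6]`

One class holds both reactions shown: taken from left to right as drawn, either one is a loss of carbon dioxide from a dioxazolone to an isocyanate (the Lossen type).

One thing separates the two drawings: the 4-methoxyphenyl member has a 4-methoxyphenyl group on C7 where the 2-fluorophenyl member has a 2-fluorophenyl group. On the left-hand side, each member is one molecule, a five-membered ring with a carbonyl group. The ring atoms are C7, N9, O4, C1 and O6, and the carbonyl group is at C1. On the right-hand side, each member is two molecules: the isocyanate, with the chain C2, N9, C7, O6, and carbon dioxide, built from C1, O4 and the carbonyl oxygen. Reading across, C2-N9 is the one new bond. Three bonds are gone: C2-C7, N9-O4 and C1-O6. C7-O6 and O4-C1 each rise to a double bond. The changed group is attached through C2, an atom whose bonds change: on the left-hand side it stands on C7, on the right-hand side on N9. In the 4-methoxyphenyl member, the methoxy group stands on the ring carbon opposite C2, across the benzene ring. In the 2-fluorophenyl member, the fluorine stands on a ring carbon next to C2.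

Either member's reaction energy is a difference between the separate, relaxed molecules of the two sides: right-hand side less left-hand side; a difference of 1.0 kcal/mol or less is too close to call; above that, the lower reaction energy is the more negative or less positive one; the level B3LYP-D3(BJ)/def2-SVP and electronic energy are common to the four reaction energies; the structures of reactants and products were optimised once, in the gas phase, and both media use them.

The reaction energies in the gas phase are -38.9 kcal/mol (the 4-methoxyphenyl member) and -43.7 kcal/mol (the 2-fluorophenyl member): the 2-fluorophenyl member is lower in reaction energy by 4.8 kcal/mol.

For the reaction energy in a conductor-like polarizable continuum model of acetonitrile the calculation returns -37.8 kcal/mol for the 4-methoxyphenyl member and -41.5 kcal/mol for the 2-fluorophenyl member: a difference of 3.7 kcal/mol, and the 2-fluorophenyl member lies lower.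

The difference, the 2-fluorophenyl member's reaction energy less the 4-methoxyphenyl member's, is what a formal exchange would cost or give: the 2-fluorophenyl member's reaction forwards together with the 4-methoxyphenyl member's backwards.

The shifts from the gas phase to the conductor-like model of acetonitrile are +1.1 kcal/mol (the 4-methoxyphenyl member) and +2.2 kcal/mol (the 2-fluorophenyl member): the difference goes from -4.8 kcal/mol to -3.7 kcal/mol, a change of 1.1 kcal/mol.

In this class, where 269 pairs of 190 reactions are counted, the median shift of a reaction energy is 1.1 kcal/mol in size, the median change of a difference 0.2 kcal/mol; eight in ten differences change by 0.5 kcal/mol or less; of 104 pairs with a lower member in the gas phase, that member is still the lower in the conductor-like model of acetonitrile in 96, the other one in none, and the call is too close in 8; this pair was itself counted.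

Looking ahead to the next pair of this class, the difference in the gas phase is kept as the estimate in the conductor-like model of acetonitrile, with 0.5 kcal/mol either way covering eight cases out of ten; the ranking is kept in 96 of 104 ranked pairs; single reaction energies are shifted at least twice as much, 1.1 kcal/mol against 0.2 kcal/mol in the median; what is measured is the change of medium, not the error of the continuum model.

The rule, applied to this pair, misses by 1.1 kcal/mol, outside the 0.5 kcal/mol allowed; the 2-fluorophenyl member stays the lower member, in the gas phase and in the conductor-like model of acetonitrile.

How often such an estimate holds was counted on some computed cases of the class; for further cases it may hold less often.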